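What can be read off the drawing before any number is asked for? The reactant `[H]/[N:4]=[CH:6]/[O:1][CH2:9]CC#C` has a central carbon, C6, that bears one hydrogen, a double bond to N4 and a single bond to O1. N4 carries a hydrogen. O1 carries the methylene C9, and C9 is followed by a second methylene and a terminal alkyne. The product `C#CC[CH2:9][NH:4][CH:6]=[O:1]` has the same chain, now attached through nitrogen. So O1-C9 breaks and N4-C9 forms. In the drawing C6-N4 drops to a single bond and O1-C6 rises to a double bond. The four reacting atoms N4, C6, O1 and C9 make up a ring of four atoms at the transition state.

What would one expect from that alone? The forecaster reasoned that the alkyne is too remote from C9 to help and should act as a spectator. It reasoned that the nitrogen lone pair could reach C9 only by a badly bent approach, while the oxygen would stay tied to C6. The forecaster argued that the attack could not be collinear with the leaving oxygen, so the barrier should be costly. The forecaster thought the amide product should be the steadier side, which should make the saddle point somewhat earlier and trim the cost. It pictured C9 between the two heteroatoms with both partial bonds stretched, and it expected the nitrogen contact to be the longer of the two. The forecaster concluded that the old bond would have loosened further than the new one would have tightened.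

The first thing to know is where C9 stands. For reference, the calculation gives O1-C9 measuring 1.42 Å in the reactant as the data set optimised it, and N4-C9 measuring 1.45 Å in the product as the data set optimised it. At the saddle point the calculation gives O1-C9 at 2.10 Å and N4-C9 at 2.15 Å at the transition state. On the breaking bond: the forecast of 1.95 Å for O1-C9 was 0.15 Å too short, which counts as a hit. On the forming bond: the forecast of 2.05 Å for N4-C9 was 0.10 Å too short, which counts as a hit.

Lengths alone do not say how much bonding is left. A definition is needed here: bond orders are Wiberg bond orders in the IAO basis and charges are IAO charges, at B3LYP-D3(BJ)/def2-SVP on the data set's geometries. The calculation then gives O1-C9 with a bond order of 0.38 at the transition state and N4-C9 with a bond order of 0.40. On each bond's share of its change: O1-C9 has made 60% of its change in bond order, and N4-C9 has made 40% of its change in bond order. On the two changing bonds: the blind forecast that O1-C9 would be further along than N4-C9 at the transition state holds: O1-C9 is further along than N4-C9 at the transition state. What of the two bonds inside the frame? There the calculation gives C6-N4 with a bond order of 1.60 at the transition state and O1-C6 with a bond order of 1.40. On the position of the saddle point: on average the two forming and breaking bonds stand at 50% of their change in bond order, and this is a central transition state.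

Does charge gather on any of the three atoms? For oxygen the calculation gives -0.33 e on O1 in the reactant as the data set optimised it and -0.47 e on O1 at the transition state. For C9 it gives -0.03 e on C9 in the reactant as the data set optimised it and -0.06 e on C9 at the transition state. The vibrational analysis of the saddle point gives a single imaginary frequency of 701i cm-1.

Only now the energies, and with them a convention: barriers are counted from the reactant as the data set optimised it; unless something else is named they are given in electronic energy, in the gas phase, at ωB97X-D3/def2-TZVP. The energies at ωB97X-D3/def2-TZVP are those of the data set of Grambow, Pattanaik and Green; the set checked that the motion of the imaginary mode fits the bonds that change and reports no path followed down from the saddle point; bond orders, charges and any energy named at B3LYP-D3(BJ)/def2-SVP are ours, on the data set's geometries. The data set lists this step in the opposite direction: the side told here as the reactant is the one that it lists as the product, and the barrier told here is counted from the data set's own energies of the saddle point and of that side. How high is the climb? The calculation gives a 58.3 kcal/mol barrier in electronic energy at ωB97X-D3/def2-TZVP in the gas phase (above the reactant as the data set optimised it). On that barrier: the blind forecast of 49.0 kcal/mol for the barrier in electronic energy at ωB97X-D3/def2-TZVP in the gas phase (above the reactant as the data set optimised it) was 9.3 kcal/mol too low. How do the two sides compare? The calculation gives a reaction energy of -19.0 kcal/mol in electronic energy at ωB97X-D3/def2-TZVP in the gas phase (between the two sides as the data set optimised them). For the way back it gives a 77.3 kcal/mol reverse barrier in electronic energy at ωB97X-D3/def2-TZVP in the gas phase (above the product as the data set optimised it).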